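Which bonds change in this step, and what sits on the atoms that carry them?

Start with the groups around the reacting atoms in the drawing: `C[Si](C)(C)C[C@H:5](C)[C:2](=O)[N:7]=[N+:8]=[N-:9]>>C[Si](C)(C)C[C@H:5](C)[N:7]=[C:2]=O.[N:8]#[N:9]`.

As drawn, from left to right, this step is a Curtius rearrangement.

On the left stands one molecule, `C[C@@H:5](C[Si](C)(C)C)[C:2](=O)[N:7]=[N+:8]=[N-:9]`, an acyl azide. C2 is its carbonyl carbon: it carries a double bond to oxygen and single bonds to C5 and N7. N7 opens the azide chain of N7, N8 and N9, drawn with double bonds along its length, a formal positive charge on N8 and a formal negative charge on N9. C5 is a stereocentre. It bears a hydrogen, a methyl group and a trimethylsilylmethyl group, whose methylene carbon links C5 to a silicon atom carrying three methyl groups.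

On the right stand two molecules. The first, `C[C@@H:5](C[Si](C)(C)C)[N:7]=[C:2]=O`, is an isocyanate, with N7 doubly bonded to C2 and C2 doubly bonded to its oxygen. The second, `[N:8]#[N:9]`, is dinitrogen, made up of N8 and N9.

C5-N7 forms. C5-C2 breaks, and N7-N8 breaks. C2-N7 rises to a double bond. N8-N9, drawn double on the left, is triple on the right.

The geometries come from B3LYP-D3(BJ)/def2-SVP and stay the same at both levels; all energies are electronic energies in the gas phase; each reaction energy is taken between the separate, relaxed molecules of the two sides. This step's reaction energy is -44.5 kcal/mol at B3LYP-D3(BJ)/def2-SVP and -53.7 kcal/mol at ωB97M-V/def2-TZVP, a shift of -9.2 kcal/mol. For this class (224 counted steps), the shift has its median at -9.1 kcal/mol; -9.6 kcal/mol to -8.6 kcal/mol holds eight of ten; this step, one of those counted, lies inside that span. For a further step in this class, the reaction energy at ωB97M-V/def2-TZVP is estimated as the one at B3LYP-D3(BJ)/def2-SVP less 9.1 kcal/mol; 0.5 kcal/mol is the margin, that span's farthest reach from its median; the margin tells how well the one level can stand in for the other in this class, not how accurate either is. This step by the rule: -44.5 kcal/mol less 9.1 kcal/mol comes to -53.6 kcal/mol, where ωB97M-V/def2-TZVP gives -53.7 kcal/mol, a gap of 0.1 kcal/mol, inside the margin.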